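Notes, sulfine plus alkyne. Reactant end of the path, every bond still as drawn on the left: `CC(C)/[CH:6]=[S+:5]/[O-:8].c1coc([C:3]#[CH:9])c1>>CC(C)[C@H:6]1[S:5][O:8][C:3](c2ccco2)=[CH:9]1`. As drawn, from left to right, this step is a 1,3-dipolar cycloaddition of a sulfine (a thiocarbonyl oxide) to an alkyne.

Reading the left side. C6 carries the isopropyl group and one hydrogen and is double-bonded to S5. S5 carries the formal plus charge and is bonded to O8, which carries the formal minus charge. That gives a chain of three atoms, C6, S5 and O8, with carbon at one terminus and oxygen at the other. In the alkyne, C9 is the terminal carbon with its hydrogen. C3 is triple-bonded to C9 and bears the furan ring, attached through the ring carbon next to the ring oxygen.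

Reading the right side. The labels settle which end meets which: C6 is bonded to the terminal carbon C9, and O8 is bonded to C3, the carbon with the furan ring. Two bonds form, C6-C9 and O8-C3, so a ring of five atoms closes: C6, S5, O8, C3, C9. C6-S5 drops to a single bond. C9-C3 is a triple bond on the left and a double bond on the right. S5-O8 is drawn single on both sides. C6 keeps the isopropyl group and its hydrogen, C9 keeps its hydrogen, and the formal charges are gone.

Now the path. The level is B3LYP-D3(BJ)/def2-SVP in the gas phase and the energies are given in electronic energy, unless something else is named; a barrier is counted from the complex of the two partners. Bond orders are Wiberg bond orders in the IAO basis.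

The pairs to watch are C6 with C9 and O8 with C3. At 2% of the stretch of the path in which the bonds change the electronic energy at B3LYP-D3(BJ)/def2-SVP in the gas phase is 11.9 kcal/mol above the complex of the two partners, with C6-C9 at 2.52 Å (bond order 0.08), O8-C3 at 2.89 Å (0.04).

How high is the climb? The calculation gives a 17.7 kcal/mol barrier in electronic energy above the complex of the two partners at B3LYP-D3(BJ)/def2-SVP in the gas phase. Beside it stands a 26.6 kcal/mol barrier in electronic energy above the complex of the two partners at ωB97M-V/def2-TZVP//B3LYP-D3(BJ)/def2-SVP in the gas phase.

Where does the transition state lie? The transition state comes at 25% of the stretch of the path in which the bonds change, and judged by how far the bond changes have come, the transition state is early.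

Do the two new bonds change together or one after the other? Along the path O8-C3 lags behind C6-C9.

How far apart are they on the stretch? C6-C9 is half changed at 28% of the stretch of the path in which the bonds change, and O8-C3 is half changed at 71% of that stretch.

How many stages does the path have? Along the path the bonds change in one stage.

Now C6-C9 and O8-C3 once more. At 98% of the stretch of the path in which the bonds change the electronic energy at B3LYP-D3(BJ)/def2-SVP in the gas phase is 37.2 kcal/mol below the complex of the two partners, with C6-C9 at 1.53 Å (bond order 1.00), O8-C3 at 1.48 Å (0.96). At 98% of that stretch the path is not yet at its end: the energy there lies 19.8 kcal/mol above the minimum at the product end of the path. The step has a reaction energy in electronic energy between the minima at the two ends of the path at B3LYP-D3(BJ)/def2-SVP in the gas phase that comes to -57.0 kcal/mol. A basis as small as def2-SVP describes oxidised sulfur poorly. B3LYP-D3(BJ)/def2-SVP puts this step's reaction energy too low: on the same geometries ωB97M-V/def2-TZVP gives -47.6 kcal/mol.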